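Question: for the reaction `N#Cc1c[c:1](=[O:8])[nH:6]cn1.[OH2:3]>>N#Cc1c[c:1]([OH:8])[n:6]cn1.[OH2:3]`, follow the path from the reactant end to the product end and state where the transition state lies, how high it stands and how the bonds change.

Answer: two bonds have to be made, H6-O3 and O8-H3, and two have to be broken, H6-N6 and O3-H3. C1-O8, drawn double on the left, drops to a single bond. In `N#Cc1c[c:1](=[O:8])[nH:6]cn1` the six-membered ring carries a cyano group, H6 stands on N6, and O8 is the carbonyl oxygen on C1, which is bonded to N6. The water molecule `[OH2:3]` brings O3 and H3. In `N#Cc1c[c:1]([OH:8])[n:6]cn1`, N6 carries no hydrogen and O8 bears the former H3, and O3 holds the former H6 in the water molecule `[OH2:3]`. H6 and H3 both travel, H6 from N6 to O3 and H3 from O3 to O8, so the water oxygen O3 gives up one hydrogen and takes up another. The cyano group stays as drawn on both sides.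

As drawn, from left to right, this step is a tautomerisation by a 1,3-proton shift over one relay molecule.

What follows is electronic energy at B3LYP-D3(BJ)/ma-def2-SVP (with p functions on hydrogen) in a conductor-like polarizable continuum model of water wherever nothing else is named, with each barrier counted from the complex of the two partners; the geometries were optimised in that medium too. By bond order is meant the Wiberg bond order in the IAO basis.

For the four bonds around H6 and H3, once 3% of the stretch of the path in which the bonds change lies behind, the electronic energy at B3LYP-D3(BJ)/ma-def2-SVP (with p functions on hydrogen) in a conductor-like polarizable continuum model of water has come to 1.4 kcal/mol above the complex of the two partners; H6-O3 measures 1.73 Å (bond order 0.11), O8-H3 measures 1.73 Å (0.11), H6-N6 measures 1.04 Å (0.77), O3-H3 measures 0.99 Å (0.76).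

Where does the transition state lie? The transition state is reached at 52% of the stretch of the path in which the bonds change. Is that place early or late by the bond orders? Early or late is judged here by the bond orders: on average the four forming and breaking bonds have come 49% of their way at the transition state (early under 40%, late over 60%), which makes it central; the place on the way, in per cent of the stretch, is a second measure.

How high does the path go there? The calculation gives a barrier of 14.7 kcal/mol in electronic energy above the complex of the two partners at B3LYP-D3(BJ)/ma-def2-SVP (with p functions on hydrogen) in a conductor-like polarizable continuum model of water. Beside it stands a barrier of 15.7 kcal/mol in electronic energy above the complex of the two partners at ωB97M-V/def2-TZVP//B3LYP-D3(BJ)/ma-def2-SVP (with p functions on hydrogen) in a conductor-like polarizable continuum model of water.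

Do the four bonds change at once or one after the other? Along the path H6-O3 and H6-N6 change together, and along the path O8-H3 and O3-H3 change together. H6-O3 reaches half of its change at 46% of the stretch of the path in which the bonds change, and O8-H3 reaches half of its change at 58% of that stretch.

Which of the two bonds at O3 has come further at the transition state? At the transition state, H6-O3 is further along than O3-H3. And the two bonds to H3? O3-H3 and O8-H3 are about equally far along at the transition state.

Beyond the transition state, the atoms to look at are again H6 and H3, and once 95% of the stretch of the path in which the bonds change lies behind, the electronic energy at B3LYP-D3(BJ)/ma-def2-SVP (with p functions on hydrogen) in a conductor-like polarizable continuum model of water has come to 6.3 kcal/mol above the complex of the two partners; H6-O3 measures 0.99 Å (bond order 0.73), O8-H3 measures 1.01 Å (0.68), H6-N6 measures 1.77 Å (0.14), O3-H3 measures 1.60 Å (0.18). The step has a reaction energy in electronic energy between the minima at the two ends of the path at B3LYP-D3(BJ)/ma-def2-SVP (with p functions on hydrogen) in a conductor-like polarizable continuum model of water that comes to 5.2 kcal/mol.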